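What does a chemist think on seeing these two molecules side by side? The forecaster thought of a ring closure in which both new bonds arise within one event. The forecaster reasoned that the small ring of the alkene partner would make its double bond eager to react, and that addition across it should release much stored energy. It reasoned that the methyl group would help further. A low climb out of the complex was therefore expected. The forecaster mistook the nitrogen bearing the aryl group for the more electrophilic end of the azide, which is in fact the terminal nitrogen, and on that premise it expected the aryl-bearing nitrogen to bond readily to the carbon that carries hydrogen. That contact should then be the shorter of the two at the saddle point. The forecaster thought the methyl-bearing carbon could tolerate positive character, and it expected the bond to that carbon to stay longer. With a low climb and much energy released, the forecaster concluded that the saddle point would come early.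

Before any number, what do the drawn structures fix? The reaction is `Cc1ccc([N:1]=[N+:2]=[N-:4])cc1.C[C:8]1=[CH:7]C1>>Cc1ccc([N:1]2[N:2]=[N:4][C@@:8]3(C)C[C@@H:7]23)cc1`, and partner A is `Cc1ccc([N:1]=[N+:2]=[N-:4])cc1`, which bears N1, N2 and N4, and partner B is `C[C:8]1=[CH:7]C1`, which bears C7 and C8. N1-C7 forms and N4-C8 forms, so a new ring closes onto the three-membered one. N1 carries the tolyl group, C8 carries the methyl group, and C7 carries a hydrogen. At the saddle point the reacting atoms make up a ring of five.

Which quantity has to be known next? The separation of the atoms that are to be joined. For the bond at the aryl-bearing nitrogen, the optimised saddle point has N1-C7 measuring 2.25 Å at the transition state, against N1-C7 measuring 1.43 Å at the product end of the path. On this distance, the blind forecast of 2.15 Å for N1-C7 at the transition state is 0.10 Å shorter than the calculated value and counts as a hit. What of the other contact, the one at the methyl-bearing carbon? There the same structure shows N4-C8 measuring 2.23 Å, and the finished bond appears as N4-C8 measuring 1.45 Å at the product end of the path. The blind forecast of 2.38 Å for N4-C8 at the transition state is 0.15 Å longer than the calculated value and counts as a hit.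

A length alone does not tell how much bonding exists, and a bonding measure needs a definition: by bond order is meant the Wiberg bond order in the IAO basis, by charge the IAO charge, at B3LYP-D3(BJ)/def2-SVP. With that measure, the bond order of N1-C7 at the transition state, 0.24, and that of N4-C8, 0.26, are about the same. The bonds already present in the partners also respond, and the calculation finds a C7-C8 bond order of 1.59 at the transition state and an N2-N4 bond order of 2.14. How far along is the whole change? In the computed bond orders, the two forming bonds have made 25% of their change in bond order on average. Where the saddle point lies on the path: the blind forecast that the transition state would be early holds: this is an early transition state.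

What does it cost to reach that geometry? An energy needs its convention stated, and here unless something else is named, an energy here is an electronic energy at ωB97M-V/def2-TZVP on geometries from B3LYP-D3(BJ)/def2-SVP in the gas phase, and a barrier is counted from the complex of the two partners. One way to look at the cost is to ask what each molecule pays for being bent out of its resting shape. For the two molecules, the electronic distortion energy of partner A at B3LYP-D3(BJ)/def2-SVP in the gas phase, 15.9 kcal/mol, is larger than that of partner B, 6.3 kcal/mol. Set against these costs stands an electronic interaction energy of -11.8 kcal/mol between the two distorted partners at the transition state at B3LYP-D3(BJ)/def2-SVP in the gas phase. How much charge passes between the molecules meanwhile? By the computed charges, partner A has taken up 0.04 e of charge at the transition state.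

How much is released once the ring has closed? The path ends with a -51.1 kcal/mol reaction energy in electronic energy between the minima at the two ends of the path at ωB97M-V/def2-TZVP//B3LYP-D3(BJ)/def2-SVP in the gas phase.

There remains the height of the climb itself, and a sceptic asks how it depends on the method chosen. Across the methods tried, the barrier in electronic energy above the complex of the two partners in the gas phase, always with the saddle point and the minima on both sides as optimised at B3LYP-D3(BJ)/def2-SVP, comes to 16.3 kcal/mol at B3LYP-D3(BJ)/def2-SVP, 18.0 kcal/mol at B3LYP-D3(BJ)/def2-TZVP, 20.1 kcal/mol at ωB97X-D/def2-SVP, 22.3 kcal/mol at ωB97X-D/def2-TZVP and 20.2 kcal/mol at ωB97M-V/def2-TZVP. As to the height, the blind forecast of 11.0 kcal/mol for the barrier in electronic energy above the complex of the two partners at ωB97M-V/def2-TZVP//B3LYP-D3(BJ)/def2-SVP in the gas phase lies 9.2 kcal/mol under the calculated value.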